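`[H]/N=[CH:2]/[C:1](O)=[CH:7]/N`

C7-H2 has to be made and C2-H2 has to be broken, and the reaction as drawn is `[H]/N=[CH:2]/[C:1](O)=[CH:7]/N>>N=[C:2]=[C:1](O)[CH2:7]N`. What changes in this step is this: a carbon-hydrogen bond forms, a carbon-hydrogen bond breaks, a carbon-carbon single bond becomes a double bond and a carbon-carbon double bond becomes a single bond; the class of this step holds steps that start from one molecule, taken from a public data set and computed anew, that share one pattern of such changes with it. Of a structure only the changing bonds, and which of them have an atom in common, decide on membership; 8 non-hydrogen atoms is the largest member's size. Reading the reactant as a synthetic chemist reads any drawing, I see an open chain of five heavy atoms with one branch: an imine nitrogen, C2, C1, C7 and an amino nitrogen, with a hydroxyl group as the branch on C1. The imine nitrogen carries a hydrogen of its own and is double-bonded to C2. C2 bears H2 and is tied to C1 by a single bond. C1 carries the hydroxyl group and is double-bonded to C7, an enol carbon as drawn. C7 holds the amino group and one hydrogen of its own. Both structures are neutral, and they are isomers: the same atoms in a new arrangement. H2 changes carbons, bound to C2 in the reactant and to C7 in the product, and C1 lies between those two carbons. In the product, a ketenimine, C1-C2 rises to a double bond and C1-C7 drops to a single bond. C2 now stands between two double bonds, and C7 is a methylene carbon that also bears the amino group. The saddle point between the two structures has the reacting atoms C1, C2, C7 and H2 in a ring of four atoms. The two barriers are taken from the minimum at the reactant end of the path; one level serves throughout, B3LYP-D3(BJ)/def2-SVP, for geometries and harmonic frequencies too; free energies are for an ideal gas at 1 atm, 298.15 K; in this class one molecule passes through the saddle point. Three terms lead from the electronic barrier to the free energy of activation: zero-point energy, thermal enthalpy, and minus the temperature times the entropy, each as a change. The electronic barrier of this step, 76.6 kcal/mol, becomes 72.1 kcal/mol in free energy: the correction amounts to -4.5 kcal/mol. A lone molecule gives up neither its translation nor much of its rotation on the way up, so the entropy term stays small: -0.1 kcal/mol. In the 194 steps counted for this class the median correction is -3.8 kcal/mol, four in five from -4.5 kcal/mol to -2.9 kcal/mol; this step's correction lies at the lower end of that range. To estimate a further step of this class, take 3.8 kcal/mol off its electronic barrier and expect to be within 0.9 kcal/mol, as for at least four in five counted steps. Tried on this step: 76.6 kcal/mol with 3.8 kcal/mol taken off comes to 72.8 kcal/mol; the calculation gives 72.1 kcal/mol: 0.7 kcal/mol off, inside the margin.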